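Notes to self on the acyl shift in `C[C:8](=[O:5])[C:3](N)=O`. Start with what sits where. C8 is the ketone carbon: it carries a methyl group, the double bond to O5, and a single bond to C3. C3 is the amide carbon, with its own carbonyl oxygen and an amino group. O5 is bonded to C8 alone in the reactant, and it stands two bonds away from C3.

The product is `C[C-:8]=[O+:5][C:3](N)=O`. Here C3 hangs on O5, and the carbamoyl group has moved from carbon to oxygen. As drawn, O5 carries a formal positive charge and C8 a formal negative one, and C8 keeps only the methyl group and O5 as neighbours. The whole change is `C[C:8](=[O:5])[C:3](N)=O>>C[C-:8]=[O+:5][C:3](N)=O`.

Bookkeeping of the bonds: O5-C3 forms, and C8-C3 breaks. The three atoms C8, O5 and C3 are all that take part, and at the transition state the reacting atoms form a ring of three atoms. The methyl group, the amino group and the amide oxygen stay bonded where they are.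

Questions to carry along the path. How high does the energy go? Where in the stretch of bond changes does the transition state lie? Which of the two bonds has come further there? Does the path have one stage or several?

Conventions, so I do not mix things up later: unless something else is named, an energy here is an electronic energy at B3LYP-D3(BJ)/def2-SVP in the gas phase, and a barrier is counted from the minimum at the reactant end of the path. Also, the bond orders are of Wiberg's kind, in the IAO basis.

On the number of stages, the path runs in one stage.

Now walk from the reactant end. The thing to look at is the distance from O5 to C3, set against the bond from C8 to C3 that still holds the carbamoyl group. In the calculation, at 23% of the stretch of the path in which the bonds change the electronic energy at B3LYP-D3(BJ)/def2-SVP in the gas phase is 64.1 kcal/mol above the minimum at the reactant end of the path, with O5-C3 at 1.82 Å (bond order 0.21), C8-C3 at 1.65 Å (0.80).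

Next stop is the top of the profile. Same two bonds, same two things to read: the lengths and the bond orders, plus the energy. As for its position, the transition state comes at 57% of the stretch of the path in which the bonds change. At that point the triangle looks like this: at 57% of the stretch of the path in which the bonds change the electronic energy at B3LYP-D3(BJ)/def2-SVP in the gas phase is 81.3 kcal/mol above the minimum at the reactant end of the path, with O5-C3 at 1.58 Å (bond order 0.56), C8-C3 at 1.81 Å (0.44).

Which bond has come further at the top? The computed bond orders say that at the transition state, C8-C3 is less advanced than O5-C3. For the place of the saddle point as a whole, judged by how far the bond changes have come, the transition state is central.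

For the halfway marks of the two bonds, taken one by one: O5-C3 is half changed at 46% of the stretch of the path in which the bonds change. Then the other: C8-C3 is half changed at 56% of that stretch.

What remains is the height of the climb itself. The path's own level yields a barrier of 81.3 kcal/mol in electronic energy above the minimum at the reactant end of the path at B3LYP-D3(BJ)/def2-SVP in the gas phase. A single-point energy on the same geometries comes out as a barrier of 78.0 kcal/mol in electronic energy above the minimum at the reactant end of the path at ωB97M-V/def2-TZVP//B3LYP-D3(BJ)/def2-SVP in the gas phase.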